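Read the groups off the drawing with me: `O=C1CC[N+:6](=[CH2:4])[N-:5]1.CC(C)(C)[C:8]#[CH:1]>>CC(C)(C)[C:8]1=[CH:1][CH2:4][N:6]2CCC(=O)[N:5]21`. The step drawn here, read from left to right, is a 1,3-dipolar cycloaddition of an azomethine imine to an alkyne. What sits at the reacting atoms of the left-hand molecule, `[CH2:4]=[N+:6]1CCC(=O)[N-:5]1`? You have a five-membered ring with two neighbouring nitrogens and a carbonyl group. N6 carries the formal positive charge, a ring methylene and a double bond out of the ring to C4, a terminal methylene carbon with two hydrogens. N5 carries the formal negative charge and is bonded to the carbonyl carbon. And the partner, `[CH:1]#[C:8]C(C)(C)C`? It is a terminal alkyne: C1 bears one hydrogen, and C8 bears a tert-butyl group. What is new on the product side, `CC(C)(C)[C:8]1=[CH:1][CH2:4][N:6]2CCC(=O)[N:5]12`? Two bonds form: C4-C1 joins the methylene carbon to the hydrogen-bearing end of the alkyne, and N5-C8 joins the negatively charged nitrogen to the carbon with the tert-butyl group. C4-N6 drops to a single bond, and C1-C8, a triple bond on the left, is a double bond on the right. What of the charges? Both nitrogens are neutral as drawn. The product has two five-membered rings that share N5 and N6. The energies are electronic, in the gas phase; each reaction energy is taken between the separate, relaxed molecules of the two sides; the two levels differ in how the energy is computed, not in the structures: the geometries are those of B3LYP-D3(BJ)/def2-SVP. From B3LYP-D3(BJ)/def2-SVP to B3LYP-D3(BJ)/def2-TZVP this step's reaction energy goes from -62.5 kcal/mol to -51.6 kcal/mol: the reaction energy shifts by +10.9 kcal/mol. In this class, with 448 steps counted, the shift has its median at +9.2 kcal/mol; +8.2 kcal/mol to +10.2 kcal/mol holds eight of ten; this step, one of those counted, lies over that span. For a further step in this class, the reaction energy at B3LYP-D3(BJ)/def2-TZVP is estimated as the one at B3LYP-D3(BJ)/def2-SVP plus 9.2 kcal/mol, with a margin of 1.0 kcal/mol (how far that span reaches from its median); such a margin covers the move from one level to the other and says nothing of the error left at the second. On this step: -62.5 kcal/mol plus 9.2 kcal/mol gives -53.3 kcal/mol; the calculation at B3LYP-D3(BJ)/def2-TZVP has -51.6 kcal/mol, a gap of 1.7 kcal/mol, outside the margin; the rule aside, 10.9 kcal/mol separates the value at B3LYP-D3(BJ)/def2-SVP from the value at B3LYP-D3(BJ)/def2-TZVP.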